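Start at the reactant end of the path, with the reaction as drawn: `COC[S@@:2](C)=O.C[C@@:6]1(C(F)(F)F)[O:4][O:3]1>>COC[S@@:2](C)(=O)=[O:4].C[C:6](C(F)(F)F)=[O:3]`. The step drawn here, read from left to right, is an oxidation of a sulfoxide to a sulfone by a dioxirane. The sulfoxide, `COC[S@@](C)=O`, has one oxygen on its sulfur, along with a methyl group and a methoxymethyl group. The dioxirane, `C[C:6]1(C(F)(F)F)[O:4][O:3]1`, is a three-membered ring of two oxygens and one carbon. Its ring oxygens are O3 and O4, and its ring carbon, C6, also holds a methyl group and a trifluoromethyl group. On the right of the arrow stand the sulfone `COCS(C)(=O)=O` and the ketone `CC(=O)C(F)(F)F`.

Count the oxygens on S2: one on the left, two on the right. The extra one is O4, and it comes out of the ring. O3 stays on C6. In the drawing, S2-O4 forms, O4-O3 breaks and O4-C6 breaks, so O4 gives up both of its ring neighbours and ends up on S2. O3-C6 rises to a double bond. None of the bonds to the methyl, methoxymethyl or trifluoromethyl groups changes in the drawing. That leaves O4 as the atom to follow, with its contacts to S2, O3 and C6.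

Following it takes two scales, one for energies and one for bonds. Unless something else is named, an energy here is an electronic energy at B3LYP-D3(BJ)/def2-SVP in the gas phase and a barrier is counted from the complex of the two partners. Likewise, the bond orders are of Wiberg's kind, in the IAO basis.

Take O4 and its three contacts. 1% into the stretch of the path in which the bonds change, the electronic energy at B3LYP-D3(BJ)/def2-SVP in the gas phase stands at 2.8 kcal/mol above the complex of the two partners; S2-O4 is 2.57 Å long (bond order 0.07), O4-O3 is 1.56 Å long (0.86), O4-C6 is 1.38 Å long (0.93).

How high is the pass that O4 has to cross? The calculation puts the climb at a 4.4 kcal/mol barrier at B3LYP-D3(BJ)/def2-SVP in the gas phase, in electronic energy, above the complex of the two partners. Its companion figure is a 14.3 kcal/mol barrier at ωB97M-V/def2-TZVP//B3LYP-D3(BJ)/def2-SVP in the gas phase, in electronic energy, above the complex of the two partners.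

Where on the way does the transition state lie? The transition state lies at 21% of the stretch of the path in which the bonds change.

How far have S2-O4, O4-O3 and O4-C6 come at the transition state? At the transition state the three forming and breaking bonds stand, on average, at 19% of their change in bond order; under 40% counts as early and over 60% as late, so it is early; the per cent of the stretch measures something else, the place on the way.

How does O4-O3 stand against the other two there? O4-O3 is further along than S2-O4 at the transition state, and O4-O3 is further along than O4-C6 at the transition state.

Along the path the bonds change in one stage. Do the three bonds change together or one after the other? Along the path S2-O4 lags behind O4-O3, and along the path O4-C6 lags behind O4-O3.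

Where along the stretch does each bond reach its midpoint? O4-O3 is half changed at 31% of the stretch of the path in which the bonds change; S2-O4 is half changed at 49% of that stretch; O4-C6 is half changed at 61% of that stretch.

Back to O4 and its contacts to S2, O3 and C6. 100% into the stretch of the path in which the bonds change, the electronic energy at B3LYP-D3(BJ)/def2-SVP in the gas phase stands at 56.5 kcal/mol below the complex of the two partners; S2-O4 is 1.48 Å long (bond order 1.08), O4-O3 is 2.60 Å long (0.04), O4-C6 is 2.17 Å long (0.08). The point at 100% of that stretch is not the path's end: its energy stands 6.9 kcal/mol above the minimum at the product end of the path. The calculation arrives at a reaction energy of -63.4 kcal/mol at B3LYP-D3(BJ)/def2-SVP in the gas phase, in electronic energy, between the minima at the two ends of the path. The def2-SVP basis is too small for the bonds of oxidised sulfur. This step's reaction energy is better taken from ωB97M-V/def2-TZVP, which on the same geometries gives -78.2 kcal/mol.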